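`c1ccc(O[C:7]([CH:3]=[C:1]=[O:6])=[O:2])cc1.COC[CH:4]=[O:9]>>COC[C@@H:4]1[O:2][C:7](Oc2ccccc2)=[CH:3][C:1](=[O:6])[O:9]1`

`c1ccc(O[C:7]([CH:3]=[C:1]=[O:6])=[O:2])cc1.[CH2:4]=[O:9]>>c1ccc(O[C:7]2=[CH:3][C:1](=[O:6])[O:9][CH2:4][O:2]2)cc1`

Taken from left to right as drawn, the one reaction is a [4+2] cycloaddition of an alpha-oxoketene with a carbonyl compound to a 1,3-dioxin-4-one and so is the other.

One group separates these two reactions: on C4 the methoxymethyl member carries a methoxymethyl group where the hydrogen member carries a hydrogen. On the left-hand side of both stands the same phenyl ester: C1 carries O6 and is double-bonded to C3, and C3 is joined to C7, the ester carbon with its carbonyl oxygen O2 and the phenoxy group. Beside it stands the aldehyde, with C4 double-bonded to O9: methoxyacetaldehyde in the methoxymethyl member, formaldehyde in the hydrogen member. The right-hand side of each is one molecule with a six-membered ring. Going round that ring, the atoms are C4, O2, C7, C3, C1 and O9, with the phenoxy group on C7 and O6 as the carbonyl oxygen on C1. Two bonds are new there: O2-C4 and C1-O9. No pair of bonded atoms comes apart. O2-C7, C3-C1 and C4-O9 each drops to a single bond, and C7-C3 rises to a double bond. The changed group sits directly on C4, an atom whose bonds change, on both sides: on the aldehyde carbon at the left, on the ring carbon between O2 and O9 at the right. The ether oxygen of the methoxymethyl group is separated from C4 by one carbon.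

The same structures, optimised at B3LYP-D3(BJ)/def2-SVP, are used for both kinds of energy, and the harmonic frequencies come from that level; right-hand side less left-hand side, taken between the separate, relaxed molecules of the two sides: that is either member's reaction energy; reaction energies are ranked with their signs, the more negative being the lower, and not ranked at 1.0 kcal/mol or less apart; the level B3LYP-D3(BJ)/def2-SVP and the gas phase are common to the four reaction energies; free energy is meant at 298.15 K, with each molecule as an ideal gas at 1 atm; both reactions join two molecules into one; the entropy lost with the free motion of two molecules enters only the free energy, with a plus sign. The methoxymethyl member has a reaction energy of -23.9 kcal/mol in electronic energy, the hydrogen member one of -25.2 kcal/mol; the hydrogen member's reaction energy is the lower of the two, by 1.3 kcal/mol. For the reaction energy in free energy the calculation returns -4.7 kcal/mol for the methoxymethyl member and -6.2 kcal/mol for the hydrogen member: a difference of 1.5 kcal/mol, and the hydrogen member lies lower. Subtracting the methoxymethyl member's reaction energy from the hydrogen member's gives the energy of a formal exchange: the hydrogen member's reaction forwards, the methoxymethyl member's backwards. As the kind of energy changes, the methoxymethyl member's reaction energy shifts by +19.2 kcal/mol, the hydrogen member's by +19.0 kcal/mol; the difference was -1.3 kcal/mol and becomes -1.5 kcal/mol: a change of 0.2 kcal/mol. In this class, where 824 pairs of 468 reactions are counted, this change of the kind of energy shifts a reaction energy by 19.7 kcal/mol and the difference within a pair by 0.4 kcal/mol, median sizes; in eight pairs out of ten the difference changes by at most 0.8 kcal/mol; a lower member is named in electronic energy in 551 pairs; in free energy that member stays lower in 498, gives way in 3, and the call is too close in 50; this pair was itself counted. In the case of one more pair from this class, take the difference in free energy to be its value in electronic energy: within 0.8 kcal/mol of that value eight times out of ten; in 498 of the 551 ranked pairs the lower member stays the same; one reaction energy alone shifts by 19.7 kcal/mol in the median, at least double the 0.4 kcal/mol of a difference; whether the harmonic treatment is right in itself, these counts do not say. In this pair the difference changes by 0.2 kcal/mol, within the rule's 0.8 kcal/mol; in electronic energy as in free energy, the lower reaction energy belongs to the hydrogen member.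

How often such an estimate holds was counted on some computed cases of the class; for further cases it may hold less often.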